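The question: which number is "the barrier" of the step `CCC(=O)[C@H:8]1[CH:4]=[CH:2][O:1]1>>CCC(=O)/[CH:8]=[CH:4]/[CH:2]=[O:1]`, given that one saddle point can be quoted in several ways?

The reactant has a four-membered ring made of O1, C2, C4 and C8. O1 is bonded to both C2 and C8, and C2 and C4 share the ring double bond. C2 and C4 each carry one hydrogen. C8 carries one hydrogen and a propanoyl group, whose carbonyl carbon is bonded directly to C8. The ring bond that must break, O1-C8, therefore ends at the carbon bearing that group.

As drawn, from left to right, this step is a four-electron ring opening of a 2H-oxete.

Reading the two sides against each other, O1-C8 breaks and O1-C2 rises to a double bond. C4-C8 rises to a double bond, and C2-C4 drops to a single bond. The ring is gone in the product, an open chain with an aldehyde group at C2 and the propanoyl group at C8. In the transition state between the two, a carbonyl group is s-cis to the forming C4-C8 double bond beside it.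

Three questions remain. How high is that saddle point? From which minimum is its height counted? What happens to the number when the energy method changes and the structures stay the same?

Barriers are counted from the reactant at its lowest located minimum; unless something else is named they are given in electronic energy, in the gas phase, at ωB97M-V/def2-TZVP//B3LYP-D3(BJ)/def2-SVP. On that count, the calculation gives a barrier in electronic energy above the reactant at its lowest located minimum at ωB97M-V/def2-TZVP//B3LYP-D3(BJ)/def2-SVP in the gas phase that comes to 30.2 kcal/mol.

Now the starting point. The minimum that the path itself reaches on its reactant side is a starting point of its own. From that zero, the same saddle point has a barrier in electronic energy above the minimum at the reactant end of the path at ωB97M-V/def2-TZVP//B3LYP-D3(BJ)/def2-SVP in the gas phase that comes to 28.2 kcal/mol.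

Now the energy method. What does each level give for the same three structures? In the calculation, keeping the structures of the saddle point and of the minima on both sides as B3LYP-D3(BJ)/def2-SVP gave them, the barrier in electronic energy above the reactant at its lowest located minimum in the gas phase is 26.3 kcal/mol at B3LYP-D3(BJ)/def2-SVP, 25.5 kcal/mol at B3LYP/6-31G(d), 33.1 kcal/mol at M06-2X/6-311+G(d,p), 33.5 kcal/mol at M06-2X/def2-TZVP and 30.2 kcal/mol at ωB97M-V/def2-TZVP.

How does each level compare with the one that produced the geometries? Set against B3LYP-D3(BJ)/def2-SVP, B3LYP/6-31G(d)//B3LYP-D3(BJ)/def2-SVP moves the barrier, counted from the reactant at its lowest located minimum, by 0.7 kcal/mol, which counts as about the same, both in electronic energy in the gas phase. Next, set against B3LYP-D3(BJ)/def2-SVP, M06-2X/6-311+G(d,p)//B3LYP-D3(BJ)/def2-SVP raises the barrier, counted from the reactant at its lowest located minimum, by 6.8 kcal/mol, both in electronic energy in the gas phase. In the same comparison, set against B3LYP-D3(BJ)/def2-SVP, M06-2X/def2-TZVP//B3LYP-D3(BJ)/def2-SVP raises the barrier, counted from the reactant at its lowest located minimum, by 7.2 kcal/mol, both in electronic energy in the gas phase.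

Where does the step lead? The step shows a -29.9 kcal/mol reaction energy in electronic energy between the minima at the two ends of the path at B3LYP-D3(BJ)/def2-SVP in the gas phase. The step also shows a -25.0 kcal/mol reaction energy in electronic energy between the minima at the two ends of the path at ωB97M-V/def2-TZVP//B3LYP-D3(BJ)/def2-SVP in the gas phase.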